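Which number do I quote as the barrier of this step, when one saddle point can carry several?

Start with the drawing: `C[N+:8](C)(C)[N-:6][C:2](=[O:9])[CH2:5]c1ccc(Cl)cc1>>C[N:8](C)C.Clc1ccc([CH2:5][N:6]=[C:2]=[O:9])cc1`. N8 bears three methyl groups and a positive formal charge. Next to it, N6 bears a negative formal charge and is bonded to the acyl carbon C2. C2 carries O9 and the methylene carbon C5, and C5 carries the chlorophenyl ring. As drawn, C5-N6 forms, C5-C2 breaks, N6-N8 breaks, and C2-N6 rises to a double bond.

As drawn, from left to right, this step is a Curtius-type rearrangement of an N-acyl aminimide, the carbon group passing from the acyl carbon to nitrogen as the tertiary amine leaves.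

So what is open? Which kind of energy does a barrier for these bond changes come in, how high does it stand in each kind, and from where is it counted?

We need a convention before any value: unless the sentence names something else, read every energy as electronic energy at ωB97M-V/def2-TZVP on geometries from B3LYP-D3(BJ)/def2-SVP in the gas phase and every barrier as measured from the reactant at its lowest located minimum. On that footing, the step has a barrier of 37.2 kcal/mol above the reactant at its lowest located minimum, in electronic energy at ωB97M-V/def2-TZVP//B3LYP-D3(BJ)/def2-SVP in the gas phase.

Now walk through the kinds of energy. Zero-point energy comes in at the next stage, where the step has a barrier of 33.2 kcal/mol above the reactant at its lowest located minimum, in electronic energy with zero-point energy at ωB97M-V/def2-TZVP//B3LYP-D3(BJ)/def2-SVP in the gas phase. As a shift, going from electronic energy to electronic energy with zero-point energy at B3LYP-D3(BJ)/def2-SVP in the gas phase lowers the barrier, counted from the reactant at its lowest located minimum, by 4.0 kcal/mol.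

The enthalpy of activation is the enthalpy of the saddle point minus the enthalpy of the reactant.

For this kind of energy, the step has a barrier of 34.2 kcal/mol above the reactant at its lowest located minimum, in enthalpy at ωB97M-V/def2-TZVP//B3LYP-D3(BJ)/def2-SVP in the gas phase. As a shift, going from electronic energy to enthalpy at B3LYP-D3(BJ)/def2-SVP in the gas phase lowers the barrier, counted from the reactant at its lowest located minimum, by 3.0 kcal/mol.

Free energy is the next stop, and there the step has a barrier of 31.7 kcal/mol above the reactant at its lowest located minimum, in free energy (harmonic, 1 atm) at ωB97M-V/def2-TZVP//B3LYP-D3(BJ)/def2-SVP in the gas phase. What happens when the low modes get their own treatment? The answer is a barrier of 32.0 kcal/mol above the reactant at its lowest located minimum, in free energy (low modes after Grimme, 1 atm) at ωB97M-V/def2-TZVP//B3LYP-D3(BJ)/def2-SVP in the gas phase. As a shift, going from electronic energy to free energy (low modes after Grimme, 1 atm) at B3LYP-D3(BJ)/def2-SVP in the gas phase lowers the barrier, counted from the reactant at its lowest located minimum, by 5.2 kcal/mol.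

The standard state is the last thing to vary. With the harmonic treatment, the step has a barrier of 31.7 kcal/mol above the reactant at its lowest located minimum, in free energy (harmonic, 1 M) at ωB97M-V/def2-TZVP//B3LYP-D3(BJ)/def2-SVP in the gas phase. With the low modes treated apart, it has a barrier of 32.0 kcal/mol above the reactant at its lowest located minimum, in free energy (low modes after Grimme, 1 M) at ωB97M-V/def2-TZVP//B3LYP-D3(BJ)/def2-SVP in the gas phase.

And the starting point of the count? The drawing has one reactant molecule, so there are two partners nowhere in this step. The minimum at the reactant end of the path is a starting point of its own. Counted from there, the step has a barrier of 37.2 kcal/mol above the minimum at the reactant end of the path, in electronic energy at ωB97M-V/def2-TZVP//B3LYP-D3(BJ)/def2-SVP in the gas phase.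

Where does the step lead? Its products are `CN(C)C` and `O=C=NCc1ccc(Cl)cc1`.

The step has a reaction energy of -20.6 kcal/mol between the minima at the two ends of the path, in electronic energy at ωB97M-V/def2-TZVP//B3LYP-D3(BJ)/def2-SVP in the gas phase.

The geometry level gives a reaction energy of -25.3 kcal/mol between the minima at the two ends of the path, in electronic energy at B3LYP-D3(BJ)/def2-SVP in the gas phase.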